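`O=[C:6]1[CH2:8][C@@H:2](c2ccoc2)[O:5]1`

Let's start with what the drawing gives us. The reactant is a four-membered ring that holds one oxygen and a carbonyl group. C2 carries one hydrogen and the furan ring, and it is bonded to the ring oxygen O5 and the methylene carbon C8. C6 is the carbonyl carbon, joined to O5 and C8. Two bonds break, C2-O5 and C8-C6. C8-C2 rises to a double bond, and so does O5-C6. We are left with `O=[C:6]=[O:5]` and the alkene `[CH2:8]=[CH:2]c1ccoc1`.

The forecaster pictured a single fragmentation with the two breaking bonds out of step. It reasoned that C2-O5 would stretch first and leave positive charge on C2. The furan ring should stabilise that charge and bring the barrier below that of a ring without it. The forecaster argued that the gas phase would give the separating charges no outside help. It also expected that opening the four-membered ring would pay back energy. The new carbon-oxygen double bond and the conjugated alkene should compensate for the two sigma bonds lost. The forecaster concluded that the reaction would release energy overall.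

How high is the saddle point, then? Unless something else is named, an energy here is an electronic energy at ωB97M-V/def2-TZVP on geometries from B3LYP-D3(BJ)/def2-SVP in the gas phase, and a barrier is counted from the reactant at its lowest located minimum. On that footing the calculation finds a barrier in electronic energy above the reactant at its lowest located minimum at ωB97M-V/def2-TZVP//B3LYP-D3(BJ)/def2-SVP in the gas phase that comes to 36.7 kcal/mol. The blind forecast of 42.0 kcal/mol for the barrier in electronic energy above the reactant at its lowest located minimum at ωB97M-V/def2-TZVP//B3LYP-D3(BJ)/def2-SVP in the gas phase was 5.3 kcal/mol too high.

Now we walk through the other kinds of energy on the board. With the vibrations' zero point included, we write down a barrier in electronic energy with zero-point energy above the reactant at its lowest located minimum at ωB97M-V/def2-TZVP//B3LYP-D3(BJ)/def2-SVP in the gas phase that comes to 34.3 kcal/mol. Enthalpy comes next, as a barrier in enthalpy above the reactant at its lowest located minimum at ωB97M-V/def2-TZVP//B3LYP-D3(BJ)/def2-SVP in the gas phase that comes to 34.6 kcal/mol. For free energy we have a barrier in free energy (harmonic, 1 atm) above the reactant at its lowest located minimum at ωB97M-V/def2-TZVP//B3LYP-D3(BJ)/def2-SVP in the gas phase that comes to 33.9 kcal/mol.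

The treatment of low modes after Grimme places each vibration's entropy between that of a harmonic oscillator and that of a free rotor, closer to the rotor the softer the vibration, while zero-point energy and enthalpy stay harmonic. That treatment gives a barrier in free energy (low modes after Grimme, 1 atm) above the reactant at its lowest located minimum at ωB97M-V/def2-TZVP//B3LYP-D3(BJ)/def2-SVP in the gas phase that comes to 34.0 kcal/mol. Changing the standard state, we note a barrier in free energy (harmonic, 1 M) above the reactant at its lowest located minimum at ωB97M-V/def2-TZVP//B3LYP-D3(BJ)/def2-SVP in the gas phase that comes to 33.9 kcal/mol, and with the Grimme treatment a barrier in free energy (low modes after Grimme, 1 M) above the reactant at its lowest located minimum at ωB97M-V/def2-TZVP//B3LYP-D3(BJ)/def2-SVP in the gas phase that comes to 34.0 kcal/mol.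

From where do we count? Starting at the end of the path itself, the calculation has a barrier in electronic energy above the minimum at the reactant end of the path at ωB97M-V/def2-TZVP//B3LYP-D3(BJ)/def2-SVP in the gas phase that comes to 36.7 kcal/mol.

Last, we compare the two ends of the step, where the calculation arrives at a -10.4 kcal/mol reaction energy in electronic energy between the separate, relaxed molecules of the two sides at ωB97M-V/def2-TZVP//B3LYP-D3(BJ)/def2-SVP in the gas phase. The blind forecast of -15.0 kcal/mol for the reaction energy in electronic energy between the separate, relaxed molecules of the two sides at ωB97M-V/def2-TZVP//B3LYP-D3(BJ)/def2-SVP in the gas phase was 4.6 kcal/mol too low.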